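Start at the reactant end of the path, before any bond has started to change: two molecules are present. The whole change is drawn in one line: `[CH:2]#[N+:3][O-:1].[CH2:7]=[O:8]>>[CH:2]1=[N:3][O:1][CH2:7][O:8]1`. The step drawn here, read from left to right, is a 1,3-dipolar cycloaddition of a nitrile oxide to a carbonyl group.

What are these two molecules? The one on the left, `[CH:2]#[N+:3][O-:1]`, is the parent nitrile oxide, a chain of three heavy atoms, C2, N3 and O1. C2 is joined to N3 by a triple bond and N3 to O1 by a single bond. N3 bears a formal positive charge and O1 a formal negative charge. The other molecule, `[CH2:7]=[O:8]`, is formaldehyde, with a double bond between C7 and O8.

What sits on the reacting atoms? Hydrogen, and nothing else. C2 carries one hydrogen, while N3, next to it, carries none. C7 carries two hydrogens. O1 and O8 carry no group at all. Neither molecule has a carbon substituent on any reacting atom.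

Which new bonds does the product need? The product, `[CH:2]1=[N:3][O:1][CH2:7][O:8]1`, is a ring of five atoms, in the order C2, N3, O1, C7, O8. Two new bonds close it: C2-O8 forms between the nitrile carbon and the carbonyl oxygen, and O1-C7 forms between the oxygen of the nitrile oxide and the carbonyl carbon.

What happens to the bonds already present? No bond breaks as drawn. O8-C7 drops to a single bond. C2-N3, triple on the left of the arrow, is drawn double on the right. N3 and O1 stay joined, and the drawn product has no formal charge on any atom.

Where do the hydrogens end up? C2 keeps its hydrogen and lies between N3 and O8 in the ring. C7 keeps its two hydrogens and lies between O1 and O8, as a methylene group flanked by two oxygens.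

What do the reacting atoms form on the way? At the saddle point, the reacting atoms form a ring of five atoms.

A bond's progress is the share made of its change in Wiberg bond order from end to end of the path; the energies, electronic, in the gas phase, at B3LYP-D3(BJ)/def2-SVP, count from the complex of the two partners. The step has a barrier of 16.6 kcal/mol and a reaction energy of -30.1 kcal/mol. The saddle point has C2-O8 at 1.96 Å (bond order 0.33) and O1-C7 at 2.12 Å (bond order 0.33).

There the two forming bonds have come 31% of their way on the mean; in its class, 56 steps computed alike, the median is 30% and eight of ten lie between 27% and 31%: this step lies at the upper edge of that span, within a point of its end. These steps split at their median reaction energy, -28.4 kcal/mol: the more downhill half has its saddle points at a median of 29%, the other half at 31%: in this class the bonds have come less far at the saddle points of the more downhill steps; this step is of the more downhill half. Beside two other classes computed alike, from the most downhill on, each with its median reaction energy and the median of how far the bonds have come at its saddle points: a gas-phase shift of a hydrogen from oxygen to silicon within the Lewis adduct of a silylene with a single water or alcohol molecule, the second half of the insertion into the O-H bond, 99 steps: -55.3 kcal/mol, 60%; this step's class, 56 steps: -28.4 kcal/mol, 30%; an electrocyclic ring opening of a cyclobutene, 210 steps: -9.5 kcal/mol, 45%. Eight of ten or more of the steps of this step's class keep within 3 points of its median; allow for as much on a next step of the class; less far the more downhill that next step is.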